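`C/[CH:7]=[CH:3]\O.[H]/N=[C:1](\C)[NH2:4]`

A hydroxyl group sits on C3 and a methyl group on C7 of the enol `C/[CH:7]=[CH:3]\O`, across the C3-C7 double bond, and a methyl group, an imine nitrogen and the amino nitrogen N4 sit on C1 of the amidine `[H]/N=C(\C)N`; the two react as `C/[CH:7]=[CH:3]\O.[H]/N=[C:1](\C)[NH2:4]>>[H]/N=[C:1](\C)[C@H:3](O)[C@H:7](C)[NH2:4]`. Sorted by what happens to the bonds, this step stands with steps that start from two molecules, from a public data set, recomputed alike, in which likewise a carbon-carbon bond forms, a carbon-nitrogen bond forms, a carbon-nitrogen bond breaks and a carbon-carbon double bond becomes a single bond. The sorting looks at the changing bonds and at which of them share an atom, at nothing beyond in the molecules; the members hold up to 10 non-hydrogen atoms. C3 and C7 each bear one hydrogen, and N4 bears two. C1 is doubly bonded to the imine nitrogen and singly bonded to N4. The new bond C1-C3 forms between the amidine carbon and the carbon with the hydroxyl group, and the new bond N4-C7 forms between the amino nitrogen and the carbon with the methyl group. In the same step C1-N4 breaks and C3-C7 drops to a single bond. At the saddle point the reacting atoms C1, C3, C7 and N4 form a ring of four atoms. The product `[H]/N=[C:1](\C)[C@H:3](O)[C@H:7](C)[NH2:4]` is an open chain: C1 bears C3 in place of N4, and C7 bears the amino group N4 beside its methyl group. C3 and C7 are stereocentres as drawn. On geometries from B3LYP-D3(BJ)/def2-SVP throughout: electronic energies in the gas phase, with barriers from the separated molecules. This step's barrier reads 47.7 kcal/mol at B3LYP-D3(BJ)/def2-SVP and 53.9 kcal/mol at ωB97M-V/def2-TZVP, a move by +6.2 kcal/mol. Of its class 217 steps are computed alike: for them that move has a median of +3.7 kcal/mol, and eight of ten lie between +2.1 kcal/mol and +5.5 kcal/mol: this step lies over the upper end of that span. The rule to carry over to a next step of this class computed alike: barrier at B3LYP-D3(BJ)/def2-SVP plus the class's median gives the barrier at ωB97M-V/def2-TZVP, within 1.8 kcal/mol for eight of ten or more of the steps counted. This step itself: 47.7 kcal/mol at B3LYP-D3(BJ)/def2-SVP against 53.9 kcal/mol at ωB97M-V/def2-TZVP, 6.2 kcal/mol apart; with the median added 51.4 kcal/mol, 2.5 kcal/mol apart: outside the allowance. This step is one of the 217 steps counted.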